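We start at the reactant end of the path, and we write the whole change on the board as drawn: `COc1ccccc1[C:4]1([C:5](=[O:7])[N-:3][Br:1])CC1>>COc1ccccc1[C:4]1([N:3]=[C:5]=[O:7])CC1.[Br-:1]`. As drawn, from left to right, this step is a Hofmann rearrangement of an N-haloamide anion to an isocyanate and a halide ion.

Take the left side. The reactant holds a benzene ring with a methoxy group on it, and next to that group the benzene ring is joined to a three-membered carbon ring. C4 is the atom of the small ring that carries the benzene ring, and it also carries C5. C5 is a carbonyl carbon, double-bonded to O7 and single-bonded to N3. N3 has the formal negative charge, and its two neighbours are C5 and Br1.

Now the right side. N3 stands between C4 and C5, C5 stands between N3 and O7, and Br1 is a free bromide ion with a bond to no atom at all. Reading the two sides against each other, one bond forms, C4-N3, and two bonds break, C4-C5 and N3-Br1. C5-N3 rises to a double bond. C4 so exchanges C5 for N3 as a neighbour. The rest of the molecule is drawn alike on both sides. What we want on the board is the course of these bonds along the path from the left side to the right.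

For the energies we write up, unless something else is named, an energy here is an electronic energy at B3LYP-D3(BJ)/ma-def2-SVP (with p functions on hydrogen) in a conductor-like polarizable continuum model of water and a barrier is counted from the minimum at the reactant end of the path; the geometries were optimised in that medium too. By bond order is meant the Wiberg bond order in the IAO basis.

We look at C4-N3, C4-C5 and N3-Br1 at one point of the path: once 3% of the stretch of the path in which the bonds change lies behind, the electronic energy at B3LYP-D3(BJ)/ma-def2-SVP (with p functions on hydrogen) in a conductor-like polarizable continuum model of water has come to 4.7 kcal/mol above the minimum at the reactant end of the path; C4-N3 measures 2.34 Å (bond order 0.04), C4-C5 measures 1.58 Å (0.85), N3-Br1 measures 2.14 Å (0.83).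

Where does the transition state lie? The transition state is reached at 37% of the stretch of the path in which the bonds change. And how far have the bond changes come there? Judged by how far the bond changes have come at the transition state, 42% on average (under 40% early, over 60% late), the transition state is central; the per cent of the stretch says where it lies on the way, which is another measure. How high is it? The climb comes out as a 13.5 kcal/mol barrier at B3LYP-D3(BJ)/ma-def2-SVP (with p functions on hydrogen) in a conductor-like polarizable continuum model of water, in electronic energy, above the minimum at the reactant end of the path. Beside it we write a 17.9 kcal/mol barrier at ωB97M-V/def2-TZVP//B3LYP-D3(BJ)/ma-def2-SVP (with p functions on hydrogen) in a conductor-like polarizable continuum model of water, in electronic energy, above the minimum at the reactant end of the path.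

The path has a single stage. Do the bonds change together or one after the other? Along the path N3-Br1 changes before C4-N3, and along the path C4-C5 lags behind N3-Br1.

We turn to C4-N3, C4-C5 and N3-Br1 at another point of the path: once 51% of the stretch of the path in which the bonds change lies behind, the electronic energy at B3LYP-D3(BJ)/ma-def2-SVP (with p functions on hydrogen) in a conductor-like polarizable continuum model of water has come to 8.5 kcal/mol above the minimum at the reactant end of the path; C4-N3 measures 1.88 Å (bond order 0.48), C4-C5 measures 1.81 Å (0.37), N3-Br1 measures 2.74 Å (0.09).

The path goes on beyond the point at 51% of that stretch: the energy there is still 53.8 kcal/mol above the minimum at the product end of the path. For the whole step, the calculation gives a reaction energy of -45.3 kcal/mol at B3LYP-D3(BJ)/ma-def2-SVP (with p functions on hydrogen) in a conductor-like polarizable continuum model of water, in electronic energy, between the minima at the two ends of the path.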